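How high is the barrier of the step `F/C=C(Cl)/[CH:3]=[CH:9]\[CH:5]=[CH:2]/[CH3:4]>>F/C=C(\Cl)[CH2:3]/[CH:9]=[CH:5]\[CH:2]=[CH2:4]`, and how does the number vary with the starting point of the count and the level of theory?

Read from the structures, C4 is a methyl carbon at one end of a chain and carries H4. C3 stands at the other end of the chain and bears a vinyl group with chlorine on its near carbon and fluorine on its far carbon. Between them lie C2, C5 and C9. The reactant has its double bonds drawn at C9-C3 and C2-C5. H4-C3 forms and H4-C4 breaks. C4-C2 rises to a double bond and C5-C9 rises to a double bond, while C2-C5 drops to a single bond and C9-C3 drops to a single bond.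

The step drawn here, read from left to right, is a [1,5]-sigmatropic hydrogen shift.

The forecaster reasoned that the halogenated vinyl group would stay outside the cyclic array of the shift. It reasoned that the hydrogen would have to bridge two carbons while the pi system rearranged. It assumed that the lowest minimum of the reactant would be the extended one. The forecaster argued that the reactant would also have to pay for folding into the s-cis conformation. The barrier was expected to come from these two costs. The forecaster reasoned that the product would break the conjugated triene into a diene plus an isolated halogenated alkene. It reasoned that an internal double bond would also be traded for a terminal one. It concluded that both changes would cost energy and that the step should be uphill.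

Numbers need a convention. Unless something else is named, an energy here is an electronic energy at ωB97M-V/def2-TZVP on geometries from B3LYP-D3(BJ)/def2-SVP in the gas phase, and a barrier is counted from the reactant at its lowest located minimum. For the climb to the saddle point, the calculation gives a 39.7 kcal/mol barrier in electronic energy above the reactant at its lowest located minimum at ωB97M-V/def2-TZVP//B3LYP-D3(BJ)/def2-SVP in the gas phase. The blind forecast of 36.0 kcal/mol for the barrier in electronic energy above the reactant at its lowest located minimum at ωB97M-V/def2-TZVP//B3LYP-D3(BJ)/def2-SVP in the gas phase lies 3.7 kcal/mol under the calculated value.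

The starting point of the count comes next. The path has a minimum of its own at its reactant end. Counting from that second zero yields a 38.0 kcal/mol barrier in electronic energy above the minimum at the reactant end of the path at ωB97M-V/def2-TZVP//B3LYP-D3(BJ)/def2-SVP in the gas phase.

Then comes the level of theory, with the geometries kept. On the geometries optimised at B3LYP-D3(BJ)/def2-SVP, the saddle point's and those of the minima on both sides, the barrier in electronic energy above the reactant at its lowest located minimum in the gas phase comes to 37.5 kcal/mol at B3LYP-D3(BJ)/def2-SVP, 39.9 kcal/mol at M06-2X/6-31G(d), 39.7 kcal/mol at ωB97X-D/6-311+G(d,p), 38.8 kcal/mol at ωB97X-D/def2-SVP and 39.7 kcal/mol at ωB97M-V/def2-TZVP. Each of these can be set against the level that made the geometries. In electronic energy in the gas phase, the change from B3LYP-D3(BJ)/def2-SVP to M06-2X/6-31G(d)//B3LYP-D3(BJ)/def2-SVP raises the barrier, counted from the reactant at its lowest located minimum, by 2.4 kcal/mol. Next, in electronic energy in the gas phase, the change from B3LYP-D3(BJ)/def2-SVP to ωB97X-D/6-311+G(d,p)//B3LYP-D3(BJ)/def2-SVP raises the barrier, counted from the reactant at its lowest located minimum, by 2.2 kcal/mol. Finally, in electronic energy in the gas phase, the change from B3LYP-D3(BJ)/def2-SVP to ωB97X-D/def2-SVP//B3LYP-D3(BJ)/def2-SVP raises the barrier, counted from the reactant at its lowest located minimum, by 1.3 kcal/mol.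

What remains is where the step leads. The path ends with a reaction energy in electronic energy between the minima at the two ends of the path at ωB97M-V/def2-TZVP//B3LYP-D3(BJ)/def2-SVP in the gas phase that comes to 2.0 kcal/mol. The geometry's own level shows a reaction energy in electronic energy between the minima at the two ends of the path at B3LYP-D3(BJ)/def2-SVP in the gas phase that comes to 3.8 kcal/mol. The separated species give a reaction energy in electronic energy between the separate, relaxed molecules of the two sides at ωB97M-V/def2-TZVP//B3LYP-D3(BJ)/def2-SVP in the gas phase that comes to 2.1 kcal/mol. The blind forecast of 5.0 kcal/mol for the reaction energy in electronic energy between the separate, relaxed molecules of the two sides at ωB97M-V/def2-TZVP//B3LYP-D3(BJ)/def2-SVP in the gas phase lies 2.9 kcal/mol over the calculated value.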